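Student: When someone quotes "the barrier" for this hydrogen shift, which number do they mean?

Tutor: Start with the structures, `CN(C)C(=O)[C:7]1=[CH:5][CH:4]=[CH:8]C[CH2:1]1` going to `CN(C)C(=O)[C:7]1=[CH:1]C[CH2:8][CH:4]=[CH:5]1`. The ring has six members. C7 carries the dimethylamide group and is joined to C1 on one side and to C5 on the other. C1 bears H1. C8 stands at the other end of the diene, and an unlabelled methylene joins it to C1. In this step H1-C1 breaks and H1-C8 forms. C1-C7 rises to a double bond and C5-C4 rises to a double bond. C7-C5 drops to a single bond and C4-C8 drops to a single bond.

Before any numbers, here is what a forecaster made of the structures alone. The forecaster reasoned that the hydrogen would have to bridge its two carbons, and that the ring would have to pucker to bring them near each other. It reasoned that the amide could stabilise the delocalised transition structure a little, so the barrier was expected somewhat below that of the bare ring. For the reaction energy, the forecaster thought that conjugation with the carbonyl would work best in the reactant, and it expected the step to cost a little energy.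

Now a convention is needed: unless something else is named, an energy here is an electronic energy at ωB97M-V/def2-TZVP on geometries from B3LYP-D3(BJ)/def2-SVP in the gas phase, and a barrier is counted from the reactant at its lowest located minimum. For the climb to the saddle point the calculation gives a barrier of 44.3 kcal/mol in electronic energy above the reactant at its lowest located minimum at ωB97M-V/def2-TZVP//B3LYP-D3(BJ)/def2-SVP in the gas phase. On that height, the blind forecast of 39.0 kcal/mol for the barrier in electronic energy above the reactant at its lowest located minimum at ωB97M-V/def2-TZVP//B3LYP-D3(BJ)/def2-SVP in the gas phase was 5.3 kcal/mol too low. The balance between the two sides comes out as a 0.7 kcal/mol reaction energy in electronic energy between the separate, relaxed molecules of the two sides at ωB97M-V/def2-TZVP//B3LYP-D3(BJ)/def2-SVP in the gas phase. The blind forecast of 2.0 kcal/mol for the reaction energy in electronic energy between the separate, relaxed molecules of the two sides at ωB97M-V/def2-TZVP//B3LYP-D3(BJ)/def2-SVP in the gas phase was 1.3 kcal/mol too high, which counts as a hit.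

The same saddle point can be quoted in other kinds of energy. Take the vibrations in: going from electronic energy to electronic energy with zero-point energy at B3LYP-D3(BJ)/def2-SVP in the gas phase lowers the barrier, counted from the reactant at its lowest located minimum, by 3.5 kcal/mol. Next in line, going from electronic energy to enthalpy at B3LYP-D3(BJ)/def2-SVP in the gas phase lowers the barrier, counted from the reactant at its lowest located minimum, by 3.8 kcal/mol. The third kind yields a barrier of 41.2 kcal/mol in free energy (harmonic, 1 atm) above the reactant at its lowest located minimum at ωB97M-V/def2-TZVP//B3LYP-D3(BJ)/def2-SVP in the gas phase. With the low modes handled differently, the result is a barrier of 41.1 kcal/mol in free energy (low modes after Grimme, 1 atm) above the reactant at its lowest located minimum at ωB97M-V/def2-TZVP//B3LYP-D3(BJ)/def2-SVP in the gas phase. The standard state of a free energy for dissolved species is a fixed reference concentration in place of a fixed reference pressure. With that reference, the computed value is a barrier of 41.2 kcal/mol in free energy (harmonic, 1 M) above the reactant at its lowest located minimum at ωB97M-V/def2-TZVP//B3LYP-D3(BJ)/def2-SVP in the gas phase.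

Then there is the starting point of the count. Counted from the end of the path itself, the optimised structures give a barrier of 44.3 kcal/mol in electronic energy above the minimum at the reactant end of the path at ωB97M-V/def2-TZVP//B3LYP-D3(BJ)/def2-SVP in the gas phase.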